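Which bonds change in `C1CCC(S[C:7]([O:1][CH2:3][CH:2]=[CH2:6])=[S:4])C1>>C1CCC(S[C:7](=[O:1])[S:4][CH2:6][CH:2]=[CH2:3])C1`, and what barrier does the calculation give for this step? S4-C6 has to be made and O1-C3 has to be broken. The step drawn here, read from left to right, is a concerted [3,3] rearrangement of an O-allylic thiono compound to the S-allylic thiolo compound. The reactant `[CH2:6]=[CH:2][CH2:3][O:1][C:7](=[S:4])SC1CCCC1` has C7 at its centre, with three heteroatoms on it: S4 by a double bond, O1 by a single bond, and an unlabelled sulfur by a single bond. That sulfur carries a cyclopentyl ring of five carbons. O1 bears the allyl chain: C3 is a methylene, C2 a methine carrying one hydrogen, and C6 the terminal methylene, joined to C2 by a double bond. C7-O1 rises to a double bond and S4-C7 drops to a single bond. C3-C2 rises to a double bond and C2-C6 drops to a single bond. In the product `[CH2:3]=[CH:2][CH2:6][S:4][C:7](=[O:1])SC1CCCC1`, C7 bears the carbonyl oxygen O1, S4 bears the methylene C6, and C3 is the terminal methylene. At the saddle point, the reacting atoms C7, O1, C3, C2, C6 and S4 form a ring of six atoms in a boat shape. Gas phase, electronic energies, barriers from the reactant at its lowest located minimum; the geometries come from B3LYP-D3(BJ)/def2-SVP. At B3LYP-D3(BJ)/def2-SVP this step's barrier is 26.1 kcal/mol, at B3LYP-D3(BJ)/def2-TZVP 24.7 kcal/mol: a move by -1.4 kcal/mol. That move has a median of -1.4 kcal/mol in its class (201 steps computed alike) and runs from -2.1 kcal/mol to -0.8 kcal/mol in eight of ten: this step lies inside that span. What carries over to a next step computed alike is the barrier at B3LYP-D3(BJ)/def2-SVP plus the class's median, with an allowance of 0.7 kcal/mol, as an estimate of the barrier at B3LYP-D3(BJ)/def2-TZVP: the sum lay that near in eight of ten or more of the steps counted. For this step the sum of 26.1 kcal/mol and the median is 24.7 kcal/mol; the barrier at B3LYP-D3(BJ)/def2-TZVP is 24.7 kcal/mol, 0.0 kcal/mol away, within the allowance; without the median the distance is 1.4 kcal/mol. This step is one of the 201 steps counted.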